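`c1(C(Nc2cc([c:9](c3c2cccc3)[O-:5])Sc2ncnc3nc[nH]c23)=O)ccc(Cl)cc1.[CH3:4][Cl:2]`

As drawn, O5 carries the negative charge and sits on ring carbon C9, in a pair of fused carbon rings. One ring neighbour of C9 bears a sulfur atom, and that sulfur links to a second pair of fused rings, which hold nitrogen atoms. The other ring neighbour of C9 is a fusion carbon shared by the two carbon rings. Across the same ring stands an amide nitrogen, whose carbonyl group carries a chlorinated benzene ring. On the other partner, C4 is a methyl carbon with Cl2 attached. The reaction as drawn is `c1(C(Nc2cc([c:9](c3c2cccc3)[O-:5])Sc2ncnc3nc[nH]c23)=O)ccc(Cl)cc1.[CH3:4][Cl:2]>>[O:5]([c:9]1c2ccccc2c(cc1Sc1c2c(ncn1)nc[nH]2)NC(c1ccc(cc1)Cl)=O)[CH3:4].[Cl-:2]`.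

What happens here is a substitution of halide by an aryloxide. O5-C4 forms and C4-Cl2 breaks. In the product, C4 sits on O5 and Cl2 stands alone as chloride.

The forecaster reasoned that the charge on O5 would be spread into the fused rings. It expected the sulfur group and the amide to stabilise that charge further. The forecaster concluded that the oxygen would be a fairly weak base that would have to gather its charge partly back in order to attack. It expected a barrier clearly above those of small alkoxides and close to or a little above that of plain phenoxide. The forecaster reasoned that a stabilised aryloxide would gain less from the reaction. It expected C4-Cl2 to be stretched at the transition state and O5-C4 to stand longer there than in the product.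

The computed saddle point has an O5-C4 length of 1.99 Å and C4-Cl2 at 2.24 Å at the transition state, and the three atoms line up with an angle O5-C4-Cl2 of 179° at the transition state. For scale, the computation gives C4-Cl2 at 1.80 Å at the reactant end and O5-C4 measuring 1.44 Å at the product end. The blind forecast of 1.97 Å for O5-C4 at the saddle point lay 0.02 Å too short. On the bond to chlorine, the guess of 2.16 Å for C4-Cl2 lay 0.08 Å too short.

How much bonding is there at that point? GFN2-xTB provided the Wiberg bond orders and the charges. In those terms the structure carries an O5-C4 bond order of 0.37 in the transition structure, a C4-Cl2 bond order of 0.50 and a C9-O5 bond order of 1.37.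

Which partner gives electrons? The substrate has given up charge at the saddle point, and the chloromethane has taken up charge at the saddle point.

Now the question a chemist planning this methylation cares about: how high is the step? Counting starts at the two partners' complex, with gas-phase electronic energy, except where stated. Energies and structures are those of OrbMol v2, a neural network potential. The calculation finds a barrier that comes to 26.5 kcal/mol. The blind forecast of 18.0 kcal/mol for the barrier lay 8.5 kcal/mol too low. The barrier rests on one initial conformer. The potential was fitted to ωB97M-V with def2-TZVPD.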